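The bonds to make and break stand in the labels of `C[C:1](C)=[N:9]/[CH:2]=[C:5](/C)N>>C[C:1]1(C)[N:9]=[CH:2][C:5]1(C)N`. The class of this step gathers steps that start from one molecule, drawn from a public data set and recomputed alike, in each of which, as here, a carbon-carbon bond forms, a carbon-nitrogen single bond becomes a double bond, a carbon-carbon double bond becomes a single bond and a carbon-nitrogen double bond becomes a single bond. The class takes in which changing bonds share an atom and leaves out all else in a structure; in size the members go up to 10 non-hydrogen atoms. The one bond to make is C5-C1. No bond breaks outright. C5-C2 drops to a single bond, C1-N9 drops to a single bond, and C2-N9 rises to a double bond, all in the same step. The reactant is an open chain of four atoms, C1, N9, C2 and C5, with a double bond at each end and the single bond C2-N9 in the middle. N9 is the one nitrogen in that chain and carries no hydrogen. At one end, C1 bears two methyl groups and no hydrogen. C2 carries a single hydrogen. At the other end, C5 bears a methyl group and an amino group. Reactant and product are isomers. The product is a four-membered ring in which C1 and C5 stand next to each other, each with four single bonds: the two methyl groups on C1, the methyl and amino groups on C5. C2 bears its hydrogen and holds the ring's one double bond. On geometries from B3LYP-D3(BJ)/def2-SVP throughout: electronic energies in the gas phase, with barriers from the minimum at the reactant end of the path. At M06-2X/def2-TZVP this step's barrier is 53.6 kcal/mol, at ωB97M-V/def2-TZVP 51.6 kcal/mol: a move by -2.0 kcal/mol. The 289 steps of its class computed alike show -2.1 kcal/mol in the median for that change, eight of ten between -2.8 kcal/mol and -1.5 kcal/mol: this step lies inside that span. What to allow for on a next step of this class computed alike: 0.7 kcal/mol around the barrier at M06-2X/def2-TZVP with the class's median added, as in eight of ten or more of these steps. Taken as it is, this step's barrier at M06-2X/def2-TZVP misses the one at ωB97M-V/def2-TZVP by 2.0 kcal/mol; with the median added it reads 51.5 kcal/mol and misses by 0.1 kcal/mol: within the allowance. This step is itself among the 289 steps counted.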